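Let us put on the board what the forecaster could see, and what not. It had the two drawn molecules, the list of bonds that change, the exo shape of the approach with the carbonyl group s-cis to the reacting double bond beside it, and the question. It had no energy, no length and no bond order from any calculation.

The structures first: partner A is `[CH:6]1=[CH:2]C[CH:9]=[CH:7]1`, which bears C2, C6, C7 and C9, and partner B is `[CH2:5]=[CH:1]C(=O)C(F)(F)F`, which bears C1 and C5. Partner A is a five-membered ring with two double bonds and one methylene group. Partner B is a vinyl group on a carbonyl carbon that also carries a trifluoromethyl group; C5 is the free methylene end and C1 is the carbon next to the carbonyl. The whole change is `C1[CH:2]=[CH:6][CH:7]=[CH:9]1.O=C(C(F)(F)F)[CH:1]=[CH2:5]>>O=C(C(F)(F)F)[C@H:1]1[C@H:9]2C[C@H:2]([CH:6]=[CH:7]2)[CH2:5]1`. Two new bonds form, C2-C5 and C9-C1. C2-C6 drops to a single bond, C7-C9 drops to a single bond, C5-C1 drops to a single bond, and C6-C7 rises to a double bond. The reacting atoms close a ring of six atoms at the transition state.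

Now the reasoning. The forecaster reasoned that the trifluoromethyl ketone would pull electron density out of the vinyl group and that C5 would be the more electrophilic end. It thought of partner A as a reactive diene, already locked in the shape that the ring closure needs. To the forecaster the two new bonds should therefore be unequal at the saddle point, with the contact at C5 expected to be the tighter one and the contact at C1 expected to stay longer. The forecaster argued that the exo approach and the s-cis arrangement would each add something to the cost, but that the ketone would still keep the barrier from being a severe one. With partners this reactive, it expected a transition state that comes early on the path.

We turn to the computed saddle point and take the geometry before anything else. On the bond to the methylene end, the optimised structure has C2-C5 measuring 2.05 Å at the transition state, against C2-C5 measuring 1.56 Å at the product end of the path. The blind forecast of 2.15 Å for C2-C5 at the transition state was 0.10 Å too long, which counts as a hit. The other contact, at the carbon next to the carbonyl, comes out with C9-C1 measuring 2.52 Å, and it ends as C9-C1 measuring 1.60 Å at the product end of the path. For this second distance, the blind forecast of 2.55 Å for C9-C1 at the transition state was 0.03 Å too long, which counts as a hit.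

How far along are these bonds electronically? A word on definitions: by bond order is meant the Wiberg bond order in the IAO basis, by charge the IAO charge, at B3LYP-D3(BJ)/def2-SVP. In these terms C2-C5 has made 48% of its change in bond order at the transition state, while C9-C1 has made 24% of its change in bond order. We can also write on the board that on average the two forming bonds stand at 36% of their change in bond order. As to where the saddle point lies on the path, the blind forecast that the transition state would be early holds: the transition state is early.

What passes between the two molecules at that point? In the calculation partner A has given up 0.21 e of charge at the transition state. The frontier orbitals belong next to this: the gap from the HOMO of partner A to the LUMO of partner B at B3LYP-D3(BJ)/def2-SVP, 3.4 eV, is smaller than the gap from the HOMO of partner B to the LUMO of partner A at B3LYP-D3(BJ)/def2-SVP, 7.3 eV.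

That leaves the height of the climb. Our convention: barriers are counted from the separated molecules; unless something else is named they are given in electronic energy, in the gas phase, at PBE0-D3(BJ)/def2-TZVP//B3LYP-D3(BJ)/def2-SVP. Splitting the climb into its parts at the level of the geometry, we find that the 14.3 kcal/mol of electronic energy to distort partner A, the 9.6 kcal/mol of electronic energy to distort partner B and the electronic interaction energy of -21.6 kcal/mol between them add up to the barrier of 2.3 kcal/mol in electronic energy above the separated molecules at B3LYP-D3(BJ)/def2-SVP in the gas phase. With the better energy on the same geometry, the calculation gives a barrier of 2.7 kcal/mol in electronic energy above the separated molecules at PBE0-D3(BJ)/def2-TZVP//B3LYP-D3(BJ)/def2-SVP in the gas phase. Against that number, the blind forecast of 11.0 kcal/mol for the barrier in electronic energy above the separated molecules at PBE0-D3(BJ)/def2-TZVP//B3LYP-D3(BJ)/def2-SVP in the gas phase was 8.3 kcal/mol too high.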